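Let us start at the board with the bonds, reading them from `C[C:1]#[N+:6][O-:2].N#CC/[N:7]=[CH:4]/c1ccccc1>>C[C:1]1=[N:6][O:2][C@@H:4](c2ccccc2)[N:7]1CC#N`. C1-N7 forms and O2-C4 forms, and those are the two new bonds. C1-N6 drops to a double bond and N7-C4 drops to a single bond, while no bond is drawn as lost outright. As drawn, from left to right, this step is a 1,3-dipolar cycloaddition of a nitrile oxide to an imine. The product is a five-membered ring of C1, N6, O2, C4 and N7, with the methyl group on C1, the phenyl ring on C4 and the cyanomethyl arm on N7.

Now we ask how high the barrier of this step stands. Which kind of energy do we quote, and from which zero do we count? Let us fix a convention before we write anything down: what follows is electronic energy at ωB97M-V/def2-TZVP on geometries from B3LYP-D3(BJ)/def2-SVP in the gas phase wherever nothing else is named, with each barrier counted from the separated molecules. Under that convention the saddle point carries a barrier in electronic energy above the separated molecules at ωB97M-V/def2-TZVP//B3LYP-D3(BJ)/def2-SVP in the gas phase that comes to 9.3 kcal/mol.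

Now we walk through the kinds of energy, one line each. With zero-point energy the calculation gives a barrier in electronic energy with zero-point energy above the separated molecules at ωB97M-V/def2-TZVP//B3LYP-D3(BJ)/def2-SVP in the gas phase that comes to 10.2 kcal/mol. Enthalpy brings us to a barrier in enthalpy above the separated molecules at ωB97M-V/def2-TZVP//B3LYP-D3(BJ)/def2-SVP in the gas phase that comes to 9.6 kcal/mol. Free energy with harmonic vibrations gives us a barrier in free energy (harmonic, 1 atm) above the separated molecules at ωB97M-V/def2-TZVP//B3LYP-D3(BJ)/def2-SVP in the gas phase that comes to 22.5 kcal/mol. Then come the low modes. The treatment after Grimme places each vibration's entropy between that of a harmonic oscillator and that of a free rotor, closer to the rotor the softer the vibration, while zero-point energy and enthalpy stay harmonic. That treatment puts on the board a barrier in free energy (low modes after Grimme, 1 atm) above the separated molecules at ωB97M-V/def2-TZVP//B3LYP-D3(BJ)/def2-SVP in the gas phase that comes to 23.0 kcal/mol. Now the standard state. The harmonic treatment at the other standard state shows a barrier in free energy (harmonic, 1 M) above the separated molecules at ωB97M-V/def2-TZVP//B3LYP-D3(BJ)/def2-SVP in the gas phase that comes to 20.6 kcal/mol. With the low modes after Grimme we write a barrier in free energy (low modes after Grimme, 1 M) above the separated molecules at ωB97M-V/def2-TZVP//B3LYP-D3(BJ)/def2-SVP in the gas phase that comes to 21.1 kcal/mol.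

Next, the zero itself. The two partners can also sit together as a complex, the minimum at the reactant end of the path, and we can count from there. In electronic energy we then have a barrier in electronic energy above the complex of the two partners at ωB97M-V/def2-TZVP//B3LYP-D3(BJ)/def2-SVP in the gas phase that comes to 18.5 kcal/mol. For the free energy with low modes after Grimme we write a barrier in free energy (low modes after Grimme, 1 atm) above the complex of the two partners at ωB97M-V/def2-TZVP//B3LYP-D3(BJ)/def2-SVP in the gas phase that comes to 20.8 kcal/mol. How far apart do the two zeros lie? Counted from the complex of the two partners the barrier in electronic energy at B3LYP-D3(BJ)/def2-SVP in the gas phase is 10.5 kcal/mol higher than counted from the separated molecules. Keep basis-set superposition in mind: with a double-zeta basis, partners that sit close use each other's basis functions, so the complex and the saddle point both come out a few kcal/mol too low relative to the separated molecules.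

Where does the step lead? The path shows a reaction energy in electronic energy between the minima at the two ends of the path at B3LYP-D3(BJ)/def2-SVP in the gas phase that comes to -25.0 kcal/mol. The path also shows a reaction energy in electronic energy between the minima at the two ends of the path at ωB97M-V/def2-TZVP//B3LYP-D3(BJ)/def2-SVP in the gas phase that comes to -32.5 kcal/mol.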